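The step as drawn is `CC[C:7]1=[C:4](C)[C@:8]2(C)[N:11]=[N:3][C@H:5]1[N:6]=[N:1]2>>CC[c:7]1[cH:5][n:3][n:11][c:8](C)[c:4]1C.[N:6]#[N:1]`, and the bonds that have to break are C8-N1 and N6-C5. As drawn, from left to right, this step is a retro-Diels-Alder loss of dinitrogen from the bicyclic adduct of an azine and an alkyne. The left side is one molecule, a bicycle with C8 and C5 as its bridgeheads. Three two-atom bridges run between them: C4 and C7, N3 and N11, and N6 and N1, each pair joined by a double bond. C8 carries a methyl group and C5 a hydrogen. Of the two carbons in the bridge, C4 carries a methyl group and C7 an ethyl group. The right side is two molecules. One is a pyridazine, a six-membered ring of C8, N11, N3, C5, C7 and C4 with its two nitrogens adjacent. The other is dinitrogen, made of N6 and N1. Breaking C8-N1 and N6-C5 cuts the N1-N6 bridge free at both ends, and N1-N6, a double bond on the left, is a triple bond on the right. Every bond of the new ring is already present in the bicycle. In that ring, C8-N11, C8-C4, C5-N3 and C5-C7 are single bonds on the left and gain double-bond character on the right. N3-N11 and C4-C7 are double bonds on the left and ring bonds of the pyridazine on the right. Each bridgehead starts with four bonded neighbours and ends with three.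

A reaction energy here is the product side's energy less the reactant side's, taken between the separate, relaxed molecules of the two sides; throughout this class one molecule becomes two; the level is B3LYP-D3(BJ)/def2-SVP in the gas phase, for geometries and harmonic frequencies too; each species counts as an ideal gas at 1 atm, 298.15 K. This step's reaction energy: -58.5 kcal/mol in electronic energy, -71.7 kcal/mol in free energy; the correction is -13.2 kcal/mol. One molecule ends as two, so vibration has turned into free motion: the entropy term alone comes to -12.2 kcal/mol; the rest of the correction, -1.0 kcal/mol, is zero-point energy and thermal enthalpy. Leaving the class aside and counting all 8,144 computed steps in which one molecule becomes two, none larger than 24 non-hydrogen atoms, around a median of -15.1 kcal/mol, four in five of the corrections lie from -17.1 kcal/mol to -13.3 kcal/mol; for a step whose class is not counted, that gives: electronic reaction energy less 15.1 kcal/mol, margin 2.0 kcal/mol. That margin comes from the steps counted, most of which lose a small molecule, and does not hold for every class: many steps that split a molecule take off about 18 kcal/mol. Among 44 counted steps of this class the median correction is -13.4 kcal/mol; -14.2 kcal/mol to -13.1 kcal/mol holds four in five; the step told here stands inside that range. On a further step of the class the estimate of the reaction energy in free energy is its electronic reaction energy less 13.4 kcal/mol, give or take 0.8 kcal/mol (how far that range reaches from its median); the margins told here describe the correction's spread, not the reaction energy's accuracy. Worked on this step, the rule by the count of molecules gives -73.6 kcal/mol; computed: -71.7 kcal/mol; 1.9 kcal/mol apart, inside the count's margin of 2.0 kcal/mol. The class's rule on this step: -58.5 kcal/mol less 13.4 kcal/mol gives -71.9 kcal/mol, 0.2 kcal/mol from the computed -71.7 kcal/mol, inside the class's margin of 0.8 kcal/mol; the nearer estimate is the class's.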